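The same two molecules, `C[c:5]1o[c:8](C)[cH:6][cH:4]1` and `C/[N:1]=[CH:9]/c1ccoc1`, stand at the start of both paths discussed here. In the molecule with two methyl groups on its ring, C5 and C8 each carry one of those methyl groups and flank the ring oxygen, while C4 and C6 complete the ring and carry hydrogen. In the other molecule, C9 bears a hydrogen and a furan ring, N1 bears a methyl group, and a double bond joins the two atoms.

The reaction as drawn is `C[c:5]1o[c:8](C)[cH:6][cH:4]1.C/[N:1]=[CH:9]/c1ccoc1>>C[C@:5]12O[C@:8](C)([CH:6]=[CH:4]1)[N:1](C)[C@@H:9]2c1ccoc1`. Two bonds form, C5-C9 and C8-N1. C9-N1 drops to a single bond, C5-C4 and C6-C8 drop to single bonds, and C4-C6 rises to a double bond. The drawn product therefore has three bridges between C5 and C8: the oxygen atom, the pair C4 and C6, and the pair C9 and N1. The furan ring on C9 passes through the reaction as a spectator in the drawing, and so do the methyl groups.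

Both paths make these same bonds, and at the transition state of each the reacting atoms form a ring of six atoms. The fork lies in the name of the path. The endo path ends in `C[N:1]1[C@H:9](c2ccoc2)[C@:5]2(C)[CH:4]=[CH:6][C@@:8]1(C)O2`, and the exo path ends in `C[N:1]1[C@@H:9](c2ccoc2)[C@:5]2(C)[CH:4]=[CH:6][C@@:8]1(C)O2`. These two drawings differ in the configuration at C9.

Three questions stay open. How far has each new bond come at each transition state? How high is the barrier on each path? And in what do the two transition states differ?

For the progress of each bond, bond orders are Wiberg bond orders in the IAO basis, at B3LYP-D3(BJ)/def2-SVP. Take the endo path. Its saddle point shows C5-C9 at 1.96 Å and C8-N1 at 2.11 Å at the endo transition state. On this path, C5-C9 stands at 57% of its change in bond order, and C8-N1 stands at 44% of its change in bond order.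

The exo path makes the same pair of bonds, and the question is put to it in the same terms. Its saddle point shows C5-C9 at 2.21 Å and C8-N1 at 1.83 Å at the exo transition state. On this path, C5-C9 stands at 43% of its change in bond order, and C8-N1 stands at 59% of its change in bond order. As for the place of each saddle point along its path, the transition state is central in both paths.

With both structures in view, the heights can be taken up. Unless the sentence names something else, read every energy as electronic energy at ωB97M-V/def2-TZVP on geometries from B3LYP-D3(BJ)/def2-SVP in the gas phase and every barrier as measured from the separated molecules. In the calculation, going from the endo path to the exo path lowers the barrier in electronic energy above the separated molecules at ωB97M-V/def2-TZVP//B3LYP-D3(BJ)/def2-SVP in the gas phase by 3.1 kcal/mol, from 30.4 kcal/mol to 27.3 kcal/mol. On this count, the exo path is favoured over the endo path, of the paths computed.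

What of the two products, measured against the starting pair? For the whole step, the reaction energy in electronic energy between the separate, relaxed molecules of the two sides at ωB97M-V/def2-TZVP//B3LYP-D3(BJ)/def2-SVP in the gas phase on the endo path, -2.2 kcal/mol, and that on the exo path, -2.9 kcal/mol, are about the same.

Now the two saddle points, one bond at a time. At the new bond to C9, C5-C9 at the exo transition state, 2.21 Å, is longer than that bond at the endo transition state, 1.96 Å, and the share of its change in bond order that C5-C9 has made at the exo transition state, 43%, is smaller than that at the endo transition state, 57%. At the new bond to N1, C8-N1 at the exo transition state, 1.83 Å, is shorter than that bond at the endo transition state, 2.11 Å, and the share of its change in bond order that C8-N1 has made at the exo transition state, 59%, is larger than that at the endo transition state, 44%.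

Does the C5-C9 distance at the transition state go along with the barrier in this pair?

In this pair the lower barrier in electronic energy above the separated molecules at ωB97M-V/def2-TZVP//B3LYP-D3(BJ)/def2-SVP in the gas phase goes with the longer C5-C9 distance at the transition state.

One further comparison of the two paths remains. The barrier in electronic energy above the separated molecules at B3LYP-D3(BJ)/def2-SVP in the gas phase on the endo path, 28.9 kcal/mol, is higher than that on the exo path, 24.4 kcal/mol.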